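`C[C:5]#[CH:4].C1CCC([S:7][OH:9])C1>>C/[CH:5]=[CH:4]/[S@:7](C1CCCC1)=[O:9]`

`C[C:5]#[CH:4].Clc1cccc([S:7][OH:9])c1>>C/[CH:5]=[CH:4]/[S@:7](c1cccc(Cl)c1)=[O:9]`

Taken from left to right as drawn, the one reaction is a syn addition of a sulfenic acid to an alkyne over five centres, giving the vinyl sulfoxide and so is the other.

The alkyne on the left-hand side is the same in the cyclopentyl member and the 3-chlorophenyl member: its terminal carbon is C4, and C5 carries the methyl group. Beside it stands the sulfenic acid, with S7 bonded to O9 and O9 bonded to H9. The right-hand side of each member is a single molecule, the vinyl sulfoxide. In both members, C5-H9 and C4-S7 are new bonds on the right-hand side, and O9-H9 is gone. C5-C4 is drawn triple on the left and double on the right, and the sulfur-oxygen bond is drawn single on the left and double on the right. The one group changed is the one on S7: a cyclopentyl ring in the cyclopentyl member, a 3-chlorophenyl ring in the 3-chlorophenyl member. On both sides of each reaction, this group sits directly on S7, an atom whose bonds change, and is joined to it through one ring carbon. The chlorine atom of the 3-chlorophenyl group lies further off, two ring bonds away from the carbon bonded to S7.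

Either member's reaction energy is a difference between the separate, relaxed molecules of the two sides: right-hand side less left-hand side; a difference of 1.0 kcal/mol or less is too close to call; above that, the lower reaction energy is the more negative or less positive one; only the level changes; the reaction energies stay electronic and in the gas phase; the same structures, those optimised at B3LYP-D3(BJ)/def2-SVP, are used at both levels. The reaction energies at M06-2X/def2-TZVP are -27.9 kcal/mol (the cyclopentyl member) and -24.2 kcal/mol (the 3-chlorophenyl member): the cyclopentyl member is lower in reaction energy by 3.7 kcal/mol. The cyclopentyl member's reaction energy at ωB97M-V/def2-TZVP amounts to -30.7 kcal/mol, the 3-chlorophenyl member's to -27.6 kcal/mol; the cyclopentyl member's reaction energy is the lower of the two, by 3.1 kcal/mol. Subtracting the cyclopentyl member's reaction energy from the 3-chlorophenyl member's gives the energy of a formal exchange: the 3-chlorophenyl member's reaction forwards, the cyclopentyl member's backwards. Between M06-2X/def2-TZVP and ωB97M-V/def2-TZVP the shifts in reaction energy are -2.8 kcal/mol for the cyclopentyl member, -3.4 kcal/mol for the 3-chlorophenyl member; the difference between the two changes by 0.6 kcal/mol, from +3.7 kcal/mol to +3.1 kcal/mol. The count for this class covers 217 pairs built from 172 reactions: 0.2 kcal/mol is the median size of a difference's change, 2.9 kcal/mol that of a reaction energy's shift; in eight pairs out of ten the change is 0.6 kcal/mol or less; a lower member can be named at M06-2X/def2-TZVP in 139 pairs: at ωB97M-V/def2-TZVP the same member is lower in 132, the other in none, and the call is too close in 7; this pair is part of that count. For a pair of the class that was not counted, take the difference at ωB97M-V/def2-TZVP to be its value at M06-2X/def2-TZVP: within 0.6 kcal/mol of that value eight times out of ten; the lower member stays the lower in 132 of 139 pairs that can be ranked; the 0.2 kcal/mol of a difference compares with 2.9 kcal/mol for a reaction energy on its own: at least double; what is measured is the change of level, not the error of either level. This pair's own difference changes by 0.6 kcal/mol between the two settings, within the rule's 0.6 kcal/mol; the cyclopentyl member stays the lower member, at M06-2X/def2-TZVP and at ωB97M-V/def2-TZVP.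

How often such an estimate holds was counted on some computed cases of the class; for further cases it may hold less often.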